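The substituents of both partners sit on inner, substituted carbons, and the structures show exactly where. The diene `C=CC(=C)CC`, labelled `CC[C:2]([CH:1]=[CH2:4])=[CH2:5]`, is an open chain whose four diene carbons run C5, C2, C1, C4, with one double bond joining C5 to C2 and another joining C1 to C4. An ethyl group sits on C2, and C1, the other inner carbon, bears one hydrogen. The outer carbons C4 and C5 are both unsubstituted methylene ends, and the ethyl group stands next to C5. The alkene `C=C(Cl)C=O`, labelled `O=C[C:6](Cl)=[CH2:9]`, has a single substituted carbon, C6, which bears both a chlorine atom and a formyl group directly on a reacting atom. Its double-bond partner C9 is a methylene end.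

The whole change is `CC[C:2]([CH:1]=[CH2:4])=[CH2:5].O=C[C:6](Cl)=[CH2:9]>>CC[C:2]1=[CH:1][CH2:4][C@@:6](Cl)(C=O)[CH2:9][CH2:5]1`. C4-C6 forms, and C5-C9 forms, tying the two ends of the diene to the two carbons of the alkene. In the same step, C1-C2 rises to a double bond, C4-C1 drops to a single bond, C2-C5 drops to a single bond, and C6-C9 drops to a single bond.

The product `CC[C:2]1=[CH:1][CH2:4][C@@:6](Cl)(C=O)[CH2:9][CH2:5]1` is a six-membered carbocycle with one ring double bond. Going round the ring, the atoms are C2, C1, C4, C6, C9 and C5. The ethyl group remains on C2, now a ring alkene carbon, and C1 is the alkene carbon that keeps its hydrogen. Chlorine and the formyl group both remain on C6, a ring carbon with no hydrogen and a methylene neighbour on each side, C4 and C9. C6 stands opposite C2 across the ring.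

38 reactions that we have computed ourselves make up a card of this reaction's class: each, as drawn, a Diels-Alder reaction, each with a path that joins its two ends; all of them are computed here along the path that puts the dienophile's carbonyl, cyano or nitro group exo (away from the diene's inner carbons) and places the carbon that bears it 1,4 to the diene's substituted carbon on the new ring, and pair a 2-substituted open-chain diene with a 1,1-disubstituted alkene. A barrier counts from the separated molecules; all energies are electronic, at ωB97M-V/def2-TZVP//B3LYP-D3(BJ)/def2-SVP in the gas phase. The card's barriers have a median of 16.8 kcal/mol; eight of ten lie between 14.9 kcal/mol and 18.5 kcal/mol. The card's test on itself: each member is left out in turn and given the median of the others; the mean absolute error is 1.4 kcal/mol, and 82% of the estimates lie within two kcal/mol. Made without this reaction, the estimate is 17.0 kcal/mol. Calculated, the barrier is 15.6 kcal/mol. This barrier lies inside the span in which eight of ten of the card's barriers lie. At 1.4 kcal/mol too high, the estimate's miss is about as large as the card's mean error of 1.4 kcal/mol. At the saddle point, for C4-C6 the card's middle eight tenths run from 2.51 Å to 2.79 Å, the card's estimate is 2.61 Å, the calculated length 2.67 Å; for C5-C9 the card's middle eight tenths run from 1.99 Å to 2.09 Å, the card's estimate is 2.03 Å, the calculated length 2.04 Å. As judged by how far its bonds have changed, the saddle point is early.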